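Notes to self on this one. The forecaster could see the structures, the bonds that change, the level and the medium, and what was being asked; it could see no number from the calculation. The step as drawn: `O=[S:9]1(=O)[CH2:4][CH:2]=[CH:5][C@H:8]1c1ccc(F)cc1>>O=[S:9]=O.Fc1ccc(/[CH:8]=[CH:5]\[CH:2]=[CH2:4])cc1`. The step drawn here, read from left to right, is a cheletropic loss of sulfur dioxide from a 3-sulfolene to a diene.

What the drawing gives: a ring of five atoms, S9, C4, C2, C5 and C8, with two oxygens on S9. C4 is a methylene, C8 bears the fluorophenyl ring, and C2 and C5 share the ring double bond. C4-S9 and C8-S9 break, so two bonds to sulfur are lost. C4-C2 and C5-C8 each rise to a double bond, and C2-C5 drops to a single bond.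

The forecaster reasoned that the two breaking bonds would be inequivalent. It reasoned that radical-like or partial charge character at C8 would spread into the fluorophenyl ring as the bond to sulfur lengthened. A plain methylene at C4 would have no such help. The forecaster thought the para fluorine too remote to do more than slightly damp that aryl help. So it expected C8-S9 to be stretched noticeably more than C4-S9 at the saddle point.

For the barrier, the forecaster reasoned that a cyclic sulfone would be a stable molecule, and that considerable bond stretching would be needed before the release of sulfur dioxide paid back. It expected the conjugating aryl group on C8 to bring the barrier down somewhat. The forecaster judged the transition state central, with both bonds partly stretched and the diene conjugation already developing.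

Now to the calculation. The optimised structure has a single imaginary frequency of 317i cm-1. The methylene end of the ring goes from C4-S9 at 1.84 Å at the reactant end of the path to C4-S9 at 2.23 Å at the transition state. The forecast of 2.25 Å for C4-S9 is 0.02 Å longer than the calculated value and counts as a hit. The aryl-bearing end goes from C8-S9 at 1.89 Å at the reactant end of the path to C8-S9 at 2.48 Å at the transition state. The forecast of 2.50 Å for C8-S9 is 0.02 Å longer than the calculated value and counts as a hit.

Next question: how far have the bonds come? Bond orders are Wiberg bond orders in the IAO basis and charges are IAO charges, at B3LYP-D3(BJ)/def2-SVP. The two bonds to sulfur stand at a bond order of 0.39 for C4-S9 at the transition state and a bond order of 0.25 for C8-S9. In the carbon chain the calculation has a bond order of 1.34 for C4-C2, a bond order of 1.35 for C5-C8 and a bond order of 1.52 for C2-C5. Sulfur itself goes from S9 with a charge of 1.88 e at the reactant end of the path to S9 with a charge of 1.49 e at the transition state. C4-S9 has covered 49% of the way to its product bond order, and C8-S9 has covered 64% of the way to its product bond order. On average the two breaking bonds stand at 56% of their change in bond order. The blind forecast that the transition state would be central holds: the transition state is central.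

Energies come last in these notes. The level is PBE0-D3(BJ)/def2-SVP//B3LYP-D3(BJ)/def2-SVP in the gas phase and the energies are given in electronic energy, unless something else is named; a barrier is counted from the minimum at the reactant end of the path. For the energy balance of the step as drawn, the calculation has a reaction energy in electronic energy between the minima at the two ends of the path at PBE0-D3(BJ)/def2-SVP//B3LYP-D3(BJ)/def2-SVP in the gas phase that comes to 15.2 kcal/mol. The climb comes out as a barrier of 26.2 kcal/mol in electronic energy above the minimum at the reactant end of the path at PBE0-D3(BJ)/def2-SVP//B3LYP-D3(BJ)/def2-SVP in the gas phase. The blind forecast of 31.0 kcal/mol for the barrier in electronic energy above the minimum at the reactant end of the path at PBE0-D3(BJ)/def2-SVP//B3LYP-D3(BJ)/def2-SVP in the gas phase lies 4.8 kcal/mol over the calculated value. The def2-SVP basis is too small for the bonds of oxidised sulfur. For steps of this kind the more reliable ωB97M-V/def2-TZVP puts the barrier about 7 kcal/mol higher than PBE0-D3(BJ)/def2-SVP does, which would make it about 33 kcal/mol for this step.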